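`CC(C)[C:1]1=[CH:2][CH2:4][C:7](=O)[O:9][C@H:3]1C>>CC(C)/[C:1]([CH:2]=[CH2:4])=[CH:3]\C.O=[C:7]=[O:9]`

`C[C@H:3]1[O:9][C:7](=O)[CH2:4][CH:2]=[C:1]1c1ccoc1>>C/[CH:3]=[C:1](\c1ccoc1)[CH:2]=[CH2:4].O=[C:7]=[O:9]`

Each of the two reactions drawn here, read from left to right, is a retro-hetero-Diels-Alder loss of carbon dioxide from a 3,6-dihydro-2-pyranone to a diene.

Apart from the opposite configuration drawn at C3, which does not affect the barriers, the single change between the two structures is the group on C1: the isopropyl member carries an isopropyl group there, and the 3-furyl member carries a 3-furyl group, a five-membered ring with one oxygen, joined to C1 through a ring carbon. Each reactant is a six-membered lactone whose ring runs through C1, C2, C4, C7, O9 and C3. C7 is the carbonyl carbon, bonded to C4 and to the ring oxygen O9. C1 and C2 share the ring double bond. C3 is a stereocentre bearing a methyl group and bonded to O9. In both reactions, C4-C7 breaks and C3-O9 breaks, and the ring comes apart into two molecules. C2-C1 drops to a single bond, C4-C2 rises to a double bond, C1-C3 rises to a double bond, and O9-C7 rises to a double bond. C1, the atom bearing the changed group, is an end of neither broken bond; it stands next to C3, an end of C3-O9. The products are carbon dioxide, built from C7, O9 and the carbonyl oxygen, and a diene with the chain C4, C2, C1, C3, which keeps the methyl group on C3 and the changed group on C1.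

At 1.0 kcal/mol or less a gap counts as too close to call; the zero of both barriers is the reactant at its lowest located minimum; both kinds of energy rest on the geometries computed at B3LYP-D3(BJ)/def2-SVP, and the harmonic frequencies are computed there too; the level and the medium stay the same throughout: B3LYP-D3(BJ)/def2-SVP, in the gas phase; a zero-point-corrected energy holds the electronic energy and the zero-point energy of the harmonic vibrations.

In electronic energy, the isopropyl member has a barrier of 36.9 kcal/mol and the 3-furyl member one of 38.4 kcal/mol; the isopropyl member's is the lower by 1.5 kcal/mol.

In the zero-point-corrected energy the calculation gives 34.2 kcal/mol for the isopropyl member and 35.7 kcal/mol for the 3-furyl member: the isopropyl member has the lower barrier, by 1.5 kcal/mol.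

The isopropyl member's barrier moves by -2.7 kcal/mol from electronic energy to the zero-point-corrected energy, the 3-furyl member's by -2.7 kcal/mol; the gap, the 3-furyl member's barrier less the isopropyl member's, stays at +1.5 kcal/mol: unchanged to the tenth.

Across 387 counted pairs of 306 reactions in this class, barriers move by 2.5 kcal/mol in the median, gaps by 0.1 kcal/mol, each taken without its sign; in eight of ten pairs the gap moves by 0.4 kcal/mol at most; 267 of the pairs have a gap that is called in electronic energy: in the zero-point-corrected energy the order is kept in 257 of these, turned round in none and too close to call in 10; this pair is one of those counted.

When a further pair of the class is taken up, the estimate of the gap in the zero-point-corrected energy is the gap in electronic energy, to within 0.4 kcal/mol in eight cases of ten; a barrier by itself moves by 2.5 kcal/mol in the median, at least twice as far as a gap (0.1 kcal/mol); what is counted is what the change of the kind of energy does to a pair's gap, not the error of the harmonic treatment.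

With 0.0 kcal/mol, the move of this pair's gap lies within the allowance of 0.4 kcal/mol; and the order stands: the lower barrier is the isopropyl member's in electronic energy and in the zero-point-corrected energy.

How often such an estimate holds was counted on some computed cases of the class; for further cases it may hold less often.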